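A: The problem. Take the step `[H]/N=[C:2]1/C[C:7]2(N)[N:3]1[O:4]2>>[H]/N=[C:2]1/C[C:7](N)=[N:3][O:4]1`. How high is the barrier, and where between reactant and product does the transition state stand? On the convention: energies are given in electronic energy at B3LYP-D3/TZVP in the gas phase, unless something else is named, and a barrier is counted from the reactant as the data set optimised it on its own. The saddle point and the energies, at B3LYP-D3/TZVP, come from the RGD1 data set, which assigned the saddle point to this reaction with a trained classifier and reports no path followed from it at a DFT level; ours, on the data set's geometries, are the bond orders and charges, at B3LYP-D3(BJ)/def2-SVP. The data set lists this step in the opposite direction: the side told here as the reactant is the one that it lists as the product, and the barrier told here is counted from the data set's own energies of the saddle point and of that side.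

B: Read me the structures before anything else.

A: The reactant `[H]/N=[C:2]1/C[C:7]2(N)[O:4][N:3]12` is bicyclic. A three-membered ring of C7, N3 and O4 shares its C7-N3 edge with a four-membered ring made of C2, a methylene carbon, C7 and N3. C2 carries the exocyclic imine, C7 an amino group. The product `[H]/N=[C:2]1/C[C:7](N)=[N:3][O:4]1` has a single ring of five atoms, in which O4 sits between C2 and N3.

B: Which bonds change, then?

A: C2-N3 breaks and C7-O4 breaks. C2-O4 forms. C7-N3 rises to a double bond. The nitrogen-oxygen bond is drawn in both structures.

B: So C2 trades N3 for O4, and C7 gives up O4. Which atoms make up the reacting ring?

A: C2, N3, C7 and O4, a ring of four atoms. At the saddle point the calculation gives C2-N3 at 1.71 Å and C7-O4 at 1.86 Å and C2-O4 at 1.66 Å at the transition state.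

B: O4 is held between two carbons there. Which of them is it closer to?

A: The distances settle that: C2-O4 at the transition state, 1.66 Å, is shorter than C7-O4, 1.86 Å.

B: Lengths are one measure. What do the bond orders say, and how are they defined?

A: A word on terms: by bond order is meant the Wiberg bond order in the IAO basis, by charge the IAO charge, at B3LYP-D3(BJ)/def2-SVP on the data set's geometries. For the two breaking bonds, the bond order of C7-O4 at the transition state, 0.35, is smaller than that of C2-N3, 0.57. The forming bond appears as C2-O4 with a bond order of 0.52 at the transition state, and the fourth edge as C7-N3 with a bond order of 1.08.

B: How far has each breaking bond come, as a share of its own change?

A: Bond by bond: C2-N3 stands at 45% of its change in bond order, and C7-O4 stands at 65% of its change in bond order. Comparing them, at the transition state, C7-O4 is further along than C2-N3.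

B: And the exchange at C2 itself, the old partner against the new?

A: For the new bond, C2-O4 stands at 47% of its change in bond order at the transition state. On that pair, at the transition state, C2-O4 and C2-N3 are about equally far along.

B: That leaves the position of the transition state as a whole. What is the average?

A: Over the set, the three forming and breaking bonds have made 52% of their change in bond order on average at the transition state. By that measure the saddle point is central.

B: Now the height. What does it cost to reach this four-atom ring?

A: The calculation gives a barrier of 43.4 kcal/mol in electronic energy at B3LYP-D3/TZVP in the gas phase (above the reactant as the data set optimised it on its own).

B: And what is the energy balance between the bicycle and the five-membered ring?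

A: The calculation gives a reaction energy in electronic energy at B3LYP-D3/TZVP in the gas phase (between the molecules of the two sides, each as the data set optimised it on its own) that comes to -41.7 kcal/mol.

B: What about the way back?

A: For the back reaction the calculation gives a reverse barrier in electronic energy at B3LYP-D3/TZVP in the gas phase (above the product as the data set optimised it on its own) that comes to 85.1 kcal/mol.

The answer: a barrier of 43.4 kcal/mol in electronic energy at B3LYP-D3/TZVP in the gas phase (above the reactant as the data set optimised it on its own); a central transition state.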